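`FC(F)(F)[C:8]1=[CH:5][C@@H:1](C2CC2)[O:4]1`

Notes on this one. A trifluoromethyl group sits on C8 and a cyclopropyl group on C1 of `FC(F)(F)[C:8]1=[CH:5][C@@H:1](C2CC2)[O:4]1`, and C5, between them, carries one hydrogen. The ring has four atoms, three carbons and one oxygen, with one double bond in it. O4 is joined to C8 and to C1, C8 and C5 share the double bond, and C1 is the saturated ring carbon, a stereocentre with a hydrogen besides its cyclopropyl group. The trifluoromethyl group stands on an alkene carbon that also bears the ring oxygen. The step is a ring opening: O4-C1 breaks. In the same step C8-C5 drops to a single bond, C5-C1 rises to a double bond, and O4-C8 rises to a double bond. The product is `FC(F)(F)[C:8](/[CH:5]=[CH:1]/C1CC1)=[O:4]`, a ketone with C8 as its carbonyl carbon; the alkene at C5 and C1 is drawn trans, with C8 and the cyclopropyl group on opposite sides of it. C1 is no stereocentre any more. 54 reactions that we have computed ourselves make up a card (the numbers of one class's reactions, counted together) of this reaction's class: each is, as drawn, a four-electron ring opening of a 2H-oxete; without exception they start from a 2H-oxete with a group at position 2, the saturated carbon, a 3-methyl or 4-methyl-2H-oxete with a group at position 2, a 2-methyl-2H-oxete with a group at position 3 or 4, or a 2H-oxete with a trifluoromethyl group at position 4 and a group at position 2; of each the card counts the path that forms the new stereogenic double bond in the (E) form. A barrier counts from the minimum at the reactant end of the path; all energies are electronic, at ωB97M-V/def2-TZVP//B3LYP-D3(BJ)/def2-SVP in the gas phase. Eight of ten barriers of the card lie between 15.2 kcal/mol and 27.5 kcal/mol; the median is 21.2 kcal/mol. Estimating each member by the median of all the others gives a mean absolute error of 3.9 kcal/mol, and 31% of the members come out within two kcal/mol. The other members' median gives this reaction 21.3 kcal/mol. This reaction's calculated barrier is 20.4 kcal/mol. Among the card's barriers this one lies inside the span that holds eight of ten. By 0.9 kcal/mol the estimate is too high: a miss smaller than the card's mean error, 3.9 kcal/mol. At the saddle point, O4-C1: between 1.96 Å and 2.01 Å in eight of ten of the card's reactions, 1.98 Å by the card's estimate, 1.99 Å in the calculation.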